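I start with the bonds: in `Fc1ccc([N:7]=[N+:9]=[N-:8])cc1.CCO[C:3]#[CH:2]>>CCO[c:3]1[n:8][n:9][n:7](-c2ccc(F)cc2)[cH:2]1` I have to make N7-C2 and N8-C3, and I have to break none. N7 is the azide nitrogen that carries the fluorophenyl ring. N8 is the terminal azide nitrogen. N9 is the central one, and it stays bonded to both of them. C2 is the alkyne carbon with the hydrogen. C3 is the alkyne carbon with the ethoxy group. So the nitrogen with the aryl ring ends up on the carbon with the hydrogen, and the terminal nitrogen ends up on the carbon with the ethoxy group. I check this against the product. Its new ring has five atoms: C3, N8, N9, N7 and C2. The ethoxy group stays on C3, C2 keeps its hydrogen, and the fluorophenyl ring stays on N7.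

The step drawn here, read from left to right, is a 1,3-dipolar cycloaddition of an azide to an alkyne.

Now the energy. I need a saddle point between these two ends, and a minimum on each side of it. All of these structures are optimised at B3LYP-D3(BJ)/def2-SVP. Every other level here is a single point on those structures. I put my questions down now. How high is the barrier at the geometry's own level? What is the energy of the whole step? What does each further level give, and how far is that from the starting value?

Unless the sentence names something else, read every energy as electronic energy at B3LYP-D3(BJ)/def2-SVP in the gas phase and every barrier as measured from the separated molecules.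

The calculation gives a 15.6 kcal/mol barrier at B3LYP-D3(BJ)/def2-SVP in the gas phase, in electronic energy, above the separated molecules. For the two ends of the step I have a reaction energy of -78.7 kcal/mol at B3LYP-D3(BJ)/def2-SVP in the gas phase, in electronic energy, between the separate, relaxed molecules of the two sides. Those two values are my reference, and I hold on to them.

I keep the structures and take M06-2X/6-31G(d) next. Here I find a 20.7 kcal/mol barrier at M06-2X/6-31G(d)//B3LYP-D3(BJ)/def2-SVP in the gas phase, in electronic energy, above the separated molecules. The two ends come out with a reaction energy of -84.2 kcal/mol at M06-2X/6-31G(d)//B3LYP-D3(BJ)/def2-SVP in the gas phase, in electronic energy, between the separate, relaxed molecules of the two sides. Set against B3LYP-D3(BJ)/def2-SVP, M06-2X/6-31G(d)//B3LYP-D3(BJ)/def2-SVP raises the barrier, counted from the separated molecules, by 5.1 kcal/mol; both barriers are in electronic energy in the gas phase.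

Two levels remain, and they share a basis set. I take ωB97M-V/def2-TZVP now. The saddle point stands at a 22.6 kcal/mol barrier at ωB97M-V/def2-TZVP//B3LYP-D3(BJ)/def2-SVP in the gas phase, in electronic energy, above the separated molecules. For the whole step I write down a reaction energy of -79.4 kcal/mol at ωB97M-V/def2-TZVP//B3LYP-D3(BJ)/def2-SVP in the gas phase, in electronic energy, between the separate, relaxed molecules of the two sides. Set against B3LYP-D3(BJ)/def2-SVP, ωB97M-V/def2-TZVP//B3LYP-D3(BJ)/def2-SVP raises the barrier, counted from the separated molecules, by 7.0 kcal/mol; both barriers are in electronic energy in the gas phase.

One level is left, on the same structures again. I read off a 24.4 kcal/mol barrier at ωB97X-D/def2-TZVP//B3LYP-D3(BJ)/def2-SVP in the gas phase, in electronic energy, above the separated molecules. The two ends carry a reaction energy of -77.9 kcal/mol at ωB97X-D/def2-TZVP//B3LYP-D3(BJ)/def2-SVP in the gas phase, in electronic energy, between the separate, relaxed molecules of the two sides. Set against B3LYP-D3(BJ)/def2-SVP, ωB97X-D/def2-TZVP//B3LYP-D3(BJ)/def2-SVP raises the barrier, counted from the separated molecules, by 8.8 kcal/mol; both barriers are in electronic energy in the gas phase.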